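Take `[H]/N=[C:7](\[CH:8]=C)[CH2:5][C:6](=O)CN>>N=[C:7]=[CH2:5].C=[CH:8][C:6](=O)CN`, the first reaction, beside `NC1OC1[CH2:4][OH:10]>>NC1OC1[CH:4]=[O:10].[H][H]`, the second reaction. The discussion here begins with what the two drawings contain, atom by atom, and brings in computed numbers only where the structures have been read.

The molecule that enters the first reaction is an open chain with four groups to keep apart. C7 is the carbon of an imine, doubly bound to a nitrogen that carries one hydrogen. The same carbon bears a vinyl group, attached through C8, and a methylene carbon, C5. C5 is joined in turn to C6, the carbon of a ketone, and the other side of that ketone carries an aminomethyl group, a methylene carbon with a primary amine on it.

Two carbon-carbon bonds break in this step. C5-C6 breaks, which takes the ketone carbon off the methylene carbon, and C7-C8 breaks, which takes the vinyl group off the imine carbon. C6-C8 forms, and the vinyl group now stands on the ketone carbon. C5-C7, a single bond on the left, rises to a double bond on the right.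

A count around each labelled atom checks the changes. C5 keeps its two hydrogens and trades its bond to C6 for a second bond to C7. C6 keeps its oxygen and its aminomethyl group and takes C8 as its new partner in place of C5. C7 keeps its nitrogen and trades C8 for that second bond to C5. C8 keeps its hydrogen and its terminal methylene carbon and moves its single bond from C7 to C6.

At the end two molecules stand where one stood. One is a chain of two carbons and a nitrogen, with C7 at the centre of two adjacent double bonds, one to C5 and one to the nitrogen. The other is a vinyl ketone that still carries the aminomethyl group. Every hydrogen stays on the atom it started on, and the carbonyl group and the primary amine pass through untouched. C5, C6, C7 and C8 are the reacting atoms, and at the transition state they form a ring of four atoms.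

Each barrier is counted from the minimum at the reactant end of the path; all stand at ωB97M-V/def2-TZVP on geometries from B3LYP-D3(BJ)/def2-SVP in the gas phase. A frequency calculation at B3LYP-D3(BJ)/def2-SVP gives the zero-point and thermal terms; the temperature is 298.15 K. The first reaction's barrier in kcal/mol: electronic energy 89.2; with zero-point energy 84.8; enthalpy 84.9; free energy (harmonic, 1 atm) 85.4; free energy (low modes after Grimme, 1 M) 85.0.

The second reaction starts from a three-membered ring of two carbons and one oxygen, an epoxide. One ring carbon carries an amino group. The other ring carbon carries C4, a methylene carbon bearing a hydroxyl group, whose oxygen is O10 and whose hydrogen is H10. H4 is one of the two hydrogens on C4.

C4-H4 breaks and O10-H10 breaks, and H10-H4 forms, which sends the two hydrogens off as one molecule of dihydrogen. C4-O10, a single bond on the left, rises to a double bond on the right, and the hydroxymethyl group has become an aldehyde group on the ring. Around C4 the count reads one ring carbon, one oxygen and one hydrogen at the end, with the oxygen now doubly bound. O10 keeps C4 as its one partner. The epoxide ring and the amino group appear unchanged on the right. H10, H4, C4 and O10 are the reacting atoms here, and at the transition state they too form a ring of four atoms.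

From electronic energy to free energy, the second reaction's barrier in kcal/mol reads 94.1 (electronic energy), 87.7 (zero-point energy added), 87.7 (enthalpy), 87.6 (free energy, harmonic, 1 atm), 87.6 (free energy, low modes after Grimme, 1 M).

With the two drawings side by side, one or more of the bonds that form or break in the second reaction end at a hydrogen atom, in the first reaction none does; both start from one molecule and end as more than one; the two are paired because their electronic barriers lie within 5.0 kcal/mol, their heavy atoms within three, they share no molecule and are not of one class.

Further likenesses can be read off the structures. Each starting molecule bears a primary amine, on a methylene carbon in the first reaction and on a ring carbon in the second. Each step turns one single bond into a double bond, and each ends with a carbonyl group in one of its products. That carbonyl group is carried through from the left in the first reaction and is made in the step itself in the second.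

The contrasts are many. Every bond that changes in the first reaction runs between two carbons, and the chain is cut into two parts that each hold heavy atoms. The second reaction leaves its carbon framework standing: one product holds every heavy atom and the other holds none. The first molecule is open-chain with an imine, a vinyl group and a ketone, while the second holds a ring that it keeps and has none of those three groups. Hydrogen at the changing bonds is one contrast among these.

A move of the standard state from 1 atm to 1 M changes neither free-energy barrier: one species goes in and one saddle point comes out in each reaction. What is left of the last step once the standard state is set aside, about -0.3 in the first reaction and about 0.0 kcal/mol in the second, is the low modes' treatment after Grimme.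

In electronic energy the second reaction's barrier is the higher by 4.9 kcal/mol, in free energy (low modes after Grimme, 1 M) by 2.6 kcal/mol: the gap has shrunk by 2.3 kcal/mol. Zero-point energy gives +2.0, the step to enthalpy +0.1, the step to free energy +0.6 and the last step -0.4 kcal/mol to the first reaction's barrier less the second's: in sum +2.3 kcal/mol, from -4.9 kcal/mol in electronic energy to -2.6 kcal/mol in free energy (low modes after Grimme, 1 M); a plus raises the first reaction's barrier against the second's. The largest of the four parts is that of zero-point energy; in 81 of every 100 pairs of this kind (a hydrogen at the changing bonds in one reaction alone; both from one molecule to more than one) drawn as this one is, computed alike, in which one step leads at all, the same step leads. Zero-point energy shifts the second reaction's barrier by -6.4 and the first reaction's by -4.4 kcal/mol; 2.0 kcal/mol lies between the two steps, and the lower one is the second reaction's.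

C4-H4 sits on the hydroxymethyl carbon of the second reaction as drawn, outside the epoxide ring and on the carbon that also holds O10. Over both starting molecules, the first reaction has ten modes above 2,500 cm-1 in the reactant and ten at the saddle point; the second has seven and five; in both the first count equals the number of bonds to hydrogen atoms; C4-H4 and O10-H10, the two bonds to hydrogen that break in the second reaction, stand beside two such modes that are missing at its saddle point; the first reaction has no bond to hydrogen that breaks and keeps every such mode. For the vinyl imine and the hydroxymethyl epoxide, the first reaction's zero-point step has +0.3 from the modes above 2,500 cm-1 and -4.7 kcal/mol from all other modes together, the second's -9.8 and +3.4 kcal/mol: the part of the modes above 2,500 cm-1 is the lower in the second reaction, by 10.1 kcal/mol. Within the present pair, the second reaction is the one that sheds H10 and H4, and the zero-point step is the lower where a hydrogen is among the atoms whose bonds form or break, as in 82 of 100 pairs of this kind; here every pair of the kind is counted, whichever step leads, and only the two zero-point steps are compared. The modes above 2,500 cm-1 are the stretches of the bonds to hydrogen; in the second reaction the two bonds to hydrogen that break have no such stretch at the saddle point, and these stretches' zero-point energy comes off the barrier; of the 10.1 kcal/mol that the modes above 2,500 cm-1 put between the two zero-point steps, all other modes together take back 8.1 kcal/mol.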